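`CC(C)(C)[C@@H:2]1[CH2:3][C:9](=O)[O:8]1>>CC(C)(C)[CH:2]=[CH2:3].O=[C:9]=[O:8]`

`O=[C:9]1[CH2:3][C@H:2](c2ccncc2)[O:8]1>>O=[C:9]=[O:8].c1cc([CH:2]=[CH2:3])ccn1`

Each of the two reactions drawn here, read from left to right, is a loss of carbon dioxide from a beta-lactone ([2+2] cycloreversion to an alkene).

Handedness aside, one thing differs between the two structures: the group on C2, which is tert-butyl in the tert-butyl member and 4-pyridyl in the 4-pyridyl member. In the tert-butyl member, that group is attached to C2 through its quaternary carbon, which carries three methyl groups. In the 4-pyridyl member, it is attached through the ring carbon para to the nitrogen of a six-membered pyridine ring. Everything else in the drawings is shared, except that C2 is drawn with opposite handedness in the two reactants, which does not affect the barriers. Each reactant has a four-membered ring of C2, C3, C9 and O8. C9 is the carbonyl carbon and carries an exocyclic oxygen, C3 is a methylene, and C2 bears one hydrogen. In both members, C3-C9 breaks and C2-O8 breaks, and the ring comes apart into two molecules. C3-C2 rises to a double bond, and O8-C9 rises to a double bond. The changed group sits directly on C2, a reacting atom. The products of each reaction are carbon dioxide, which holds C9, O8 and the exocyclic oxygen, and a terminal alkene that keeps the group on C2.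

Either member's barrier starts from the reactant at its lowest located minimum; one set of geometries, from B3LYP-D3(BJ)/def2-SVP, serves both kinds of energy, and the harmonic frequencies come from there too; the numbers compared are barriers at B3LYP-D3(BJ)/def2-SVP in the gas phase; at 1.0 kcal/mol or less a gap counts as too close to call; zero-point-corrected means that the zero-point energy of the harmonic vibrations is added to the electronic energy. For the tert-butyl member the barrier in electronic energy is 36.3 kcal/mol, for the 4-pyridyl member it is 35.2 kcal/mol, a gap of 1.1 kcal/mol with the 4-pyridyl member as the lower. The barriers in the zero-point-corrected energy are 33.8 kcal/mol for the tert-butyl member and 32.6 kcal/mol for the 4-pyridyl member, a gap of 1.2 kcal/mol with the 4-pyridyl member as the lower. The change from electronic energy to the zero-point-corrected energy moves the tert-butyl member's barrier by -2.5 kcal/mol and the 4-pyridyl member's by -2.6 kcal/mol; with its sign, as the 4-pyridyl member's barrier less the tert-butyl member's, the gap reads -1.1 kcal/mol and then -1.2 kcal/mol: a move of 0.1 kcal/mol. With 196 pairs of 106 reactions of this class counted, a single barrier moves by a median of 2.5 kcal/mol, the gap of a pair by a median of 0.2 kcal/mol, signs left aside; eight of ten gaps stay within 0.3 kcal/mol; where the gap is called in electronic energy, in 151 pairs, the order holds in the zero-point-corrected energy in 145, turns in none and is too close to call in 6; this pair is one of those counted. Should a further pair of this class come up, the gap in the zero-point-corrected energy is estimated as the gap in electronic energy, plus or minus 0.3 kcal/mol in eight cases of ten; a single barrier is another matter: its median move, 2.5 kcal/mol, is at least twice the gap's, 0.2 kcal/mol; these numbers leave aside how near the harmonic treatment comes to the truth. With 0.1 kcal/mol, the move of this pair's gap lies within the allowance of 0.3 kcal/mol; the pair's order holds: the 4-pyridyl member has the lower barrier in electronic energy and in the zero-point-corrected energy.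

How often such an estimate holds was counted on some computed cases of the class; for further cases it may hold less often.

With the geometries unchanged, a better level, ωB97M-V/def2-TZVP, gives electronic barriers of 40.8 kcal/mol for the tert-butyl member and 42.0 kcal/mol for the 4-pyridyl member. By those values the tert-butyl member has the lower barrier, the reverse of the order found above. With zero-point energy, by the same corrections as above, they become 38.3 kcal/mol for the tert-butyl member and 39.4 kcal/mol for the 4-pyridyl member, so there the tert-butyl member has the lower barrier, the reverse of the order found above.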